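Study note on this step: `CC[S:4]([CH2:1][CH3:3])=[N:5]S(=O)(=O)C(F)F>>[CH2:3]=[CH2:1].CC[S:4][NH:5]S(=O)(=O)C(F)F`. S4 carries two ethyl groups and a double bond to N5, and N5 carries a difluoromethylsulfonyl group; neither S4 nor N5 has a formal charge as drawn. One of the two ethyl groups is the reacting one: C1 is its methylene end on S4, C3 is its methyl end, and H3 is one of the three hydrogens on C3. As drawn, from left to right, this step is a syn elimination of a sulfilimine over five centres, the nitrogen taking the beta hydrogen, giving an alkene and a sulfenamide.

The left side is one molecule, the sulfilimine `CC[S:4]([CH2:1][CH3:3])=[N:5]S(=O)(=O)C(F)F`. The right side is two molecules: ethene, `[CH2:3]=[CH2:1]`, and the sulfenamide `CC[S:4][NH:5]S(=O)(=O)C(F)F`. Two bonds break and one forms. H3-C3 breaks and H3-N5 forms, which gives the sulfenamide its N-H bond; N5 has no hydrogen on the left. C1-S4 breaks as well, and S4, bound to two carbons on the left, is bound to one on the right. C3-C1, drawn single on the left, rises to a double bond, and C1 and C3 end as the two methylene ends of ethene, each with two hydrogens. The bond between sulfur and nitrogen is drawn double on the left and single on the right.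

Both reaction energies are taken between the separate, relaxed molecules of the two sides, the reactant side's energy being taken off the product side's; the level is B3LYP-D3(BJ)/def2-SVP in the gas phase, for geometries and harmonic frequencies too; in this class one molecule becomes two. This step's reaction energy: 4.4 kcal/mol in electronic energy, 1.5 kcal/mol with zero-point energy; the correction is -2.9 kcal/mol. The correction is a change in zero-point energy, the energy that every vibration keeps even at absolute zero: one molecule ends as two, so some vibrations have turned into free motion, and the product side holds less zero-point energy. Over 8,900 computed steps of every class in which one molecule becomes two (up to 27 non-hydrogen atoms), the correction has a median of -3.7 kcal/mol, and four in five lie between -5.0 kcal/mol and -2.4 kcal/mol; for any such step of a class not counted here the rule by the count of molecules says: take 3.7 kcal/mol off its electronic reaction energy; margin 1.3 kcal/mol. Within the class, over 95 counted steps, the correction has its median at -2.6 kcal/mol; -3.0 kcal/mol to -2.3 kcal/mol holds four of five; this step lies inside that range. Knowing the class sharpens the estimate: take 2.6 kcal/mol off the electronic reaction energy of a further step to reach the one with zero-point energy, margin 0.4 kcal/mol, and at least four in five of the counted corrections lie that near the median; neither margin says how accurate a reaction energy is at this level: each measures the spread of the correction. The rule by the count of molecules, worked on this step, gives 0.7 kcal/mol where the calculation has 1.5 kcal/mol: 0.8 kcal/mol apart, inside that rule's margin of 1.3 kcal/mol. The class's rule, worked likewise: 4.4 kcal/mol less 2.6 kcal/mol gives 1.8 kcal/mol, and that lies 0.3 kcal/mol from the computed 1.5 kcal/mol, inside the class's margin of 0.4 kcal/mol; of the two the class's rule lands nearer.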